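The question is which bonds change in the step `C=[CH:2][C@H:1](C)[C:8](O)(O)[CH:5]=O>>C[CH:1]=[C:8](O)O.C=[CH:2][CH:5]=O`, how high its barrier stands, and what margin to keep on a further step with the same change of bonds. The reactant carries a vinyl group on C1, with C2 as its inner carbon; C1 also bears a methyl group and one hydrogen and is a stereocentre as drawn. Its neighbour C8 bears two hydroxyl groups and a formyl group, whose carbon is C5, with one hydrogen and a doubly bonded oxygen. A carbon-carbon bond forms, two carbon-carbon bonds break and a carbon-carbon single bond becomes a double bond: this step and the other members of its class, steps that start from one molecule, taken from two public data sets and computed anew, share this pattern of bonds. For the class it counts which bonds change and which of them share an atom, nothing else in the molecule; no member has more than 10 non-hydrogen atoms. The single molecule here is `C=[CH:2][C@H:1](C)[C:8](O)(O)[CH:5]=O`, an open chain in which C2 and C5 are separated by C1 and C8. C5-C2 forms, so the formyl group ends up on C2. C8-C5 breaks, so C8 parts from the formyl group. C1-C2 breaks, so the vinyl group parts from C1. C8-C1 rises to a double bond. At the saddle point C1, C2, C5 and C8 form a ring of four atoms. Two molecules result. In `C[CH:1]=[C:8](O)O`, C1, the stereocentre of the reactant, is a doubly bonded carbon with its methyl group and hydrogen, and C8 bears both hydroxyl groups. In `C=[CH:2][CH:5]=O`, propenal, the new C5-C2 bond joins the formyl carbon to the vinyl group. In this class one molecule passes through the saddle point; its barriers here are measured from the minimum at the reactant end of the path, at B3LYP-D3(BJ)/def2-SVP, on that level's own geometries and harmonic frequencies, the gas ideal at 1 atm, 298.15 K. A Gibbs free energy of activation adds to the electronic barrier the changes in zero-point energy, thermal enthalpy and, times minus the temperature, entropy. The electronic barrier of this step, 72.5 kcal/mol, becomes 71.1 kcal/mol in free energy: the correction amounts to -1.4 kcal/mol. 406 steps counted for the class: a median correction of -2.1 kcal/mol, four in five between -3.5 kcal/mol and -1.0 kcal/mol; this step's correction lies inside that range. Taking 2.1 kcal/mol off the electronic barrier of each of these steps gave the one in free energy to within 1.4 kcal/mol in at least four cases in five: the margin to keep. For this step the median correction gives 70.4 kcal/mol, the computed barrier 71.1 kcal/mol: a gap of 0.7 kcal/mol, inside the margin.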